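`[H]/[N:6]=[C:7](\N(C)O)[CH:8](C)[NH2:2]`

Student: If a paper quotes a barrier for this double hydrogen shift, how much does the number depend on the level at which it was evaluated?

Tutor: Start with the ring of atoms in which the bonds change. At the saddle point the reacting atoms form a ring of six: N6, C7, C8, N2, and the two hydrogens H8 and H2 that travel. Now read the reactant, `[H]/[N:6]=[C:7](\N(C)O)[CH:8](C)[NH2:2]`. C7 carries a double bond to N6 and holds the group made of a nitrogen with a methyl and a hydroxyl on it. Its neighbour C8 carries a methyl group, the hydrogen H8 and the amino nitrogen N2, which in turn holds H2. In the product, `[H]/[N:2]=[C:8](\C)[CH:7](N(C)O)[NH2:6]`, the two carbons have traded roles. The bond C8-H8 breaks and the bond C7-H8 forms. On the nitrogen side, N2-H2 breaks and N6-H2 forms. The bond C8-N2 rises to a double bond, while C7-N6 drops to a single bond. The imine has moved from one carbon to the next, and both hydrogens have crossed in the same step.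

The saddle point and the minima on both sides of it were optimised at B3LYP-D3(BJ)/def2-SVP; the other levels are single points on those structures. Two questions are open. How high is the climb at the level that gave the structures? What do the other levels make of it?

A convention comes before any energy: energies are given in electronic energy at B3LYP-D3(BJ)/def2-SVP in the gas phase, unless something else is named, and a barrier is counted from the minimum at the reactant end of the path. For the climb itself the calculation gives a barrier in electronic energy above the minimum at the reactant end of the path at B3LYP-D3(BJ)/def2-SVP in the gas phase that comes to 50.1 kcal/mol. Next comes the level that carries the same name apart from the dispersion term, where the calculation gives a barrier in electronic energy above the minimum at the reactant end of the path at B3LYP/def2-SVP//B3LYP-D3(BJ)/def2-SVP in the gas phase that comes to 50.2 kcal/mol. The third level gives a barrier in electronic energy above the minimum at the reactant end of the path at ωB97M-V/def2-TZVP//B3LYP-D3(BJ)/def2-SVP in the gas phase that comes to 50.9 kcal/mol.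

The reaction energies take the same order of levels. The calculation gives a reaction energy in electronic energy between the minima at the two ends of the path at B3LYP-D3(BJ)/def2-SVP in the gas phase that comes to -2.4 kcal/mol. After it stands a reaction energy in electronic energy between the minima at the two ends of the path at B3LYP/def2-SVP//B3LYP-D3(BJ)/def2-SVP in the gas phase that comes to -2.2 kcal/mol. The third level yields a reaction energy in electronic energy between the minima at the two ends of the path at ωB97M-V/def2-TZVP//B3LYP-D3(BJ)/def2-SVP in the gas phase that comes to -3.7 kcal/mol.

Now your question proper, the shifts of the barrier. According to the calculation, in electronic energy in the gas phase, the change from B3LYP-D3(BJ)/def2-SVP to B3LYP/def2-SVP//B3LYP-D3(BJ)/def2-SVP moves the barrier, counted from the minimum at the reactant end of the path, by 0.1 kcal/mol, which counts as about the same. For the third level, in electronic energy in the gas phase, the change from B3LYP-D3(BJ)/def2-SVP to ωB97M-V/def2-TZVP//B3LYP-D3(BJ)/def2-SVP moves the barrier, counted from the minimum at the reactant end of the path, by 0.9 kcal/mol, which counts as about the same.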